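The bonds to be made and broken can be read from `C[C:5](=O)[CH2:1]/[C:4](C)=[N:3]/O>>C[C:5](=O)[N:3](O)[C:4](C)=[CH2:1]`: C5-N3 has to form and C1-C5 has to break. The acetyl group that stands on C1 in the reactant stands on N3 in the product. In the reactant C1 links C5 to C4; in the product N3 links them. C5 keeps its methyl group and its oxygen, and N3 keeps its hydroxyl group. Two further bonds change in the same step: C1-C4 rises to a double bond and C4-N3 drops to a single bond, and C1 becomes the methylene end of the product. At the saddle point the reacting atoms form a ring of four atoms: C1, C4, N3 and C5. That saddle point and the minima on both sides were optimised at B3LYP-D3(BJ)/def2-SVP in the gas phase, and every other level here is a single point on those geometries. Two questions are open. How high does the saddle point stand above the reactant end of the path? And how far does that number differ from one level to another? What follows is electronic energy at B3LYP-D3(BJ)/def2-SVP in the gas phase wherever nothing else is named, with each barrier counted from the minimum at the reactant end of the path. The passage of the acetyl group from C1 to N3 has a barrier of 60.6 kcal/mol in electronic energy above the minimum at the reactant end of the path at B3LYP-D3(BJ)/def2-SVP in the gas phase. Across the whole step the calculation gives a 1.8 kcal/mol reaction energy in electronic energy between the minima at the two ends of the path at B3LYP-D3(BJ)/def2-SVP in the gas phase.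

The single points start with B3LYP/def2-SVP, the level that shares its basis set with the geometry's own. This single point yields a barrier of 61.9 kcal/mol in electronic energy above the minimum at the reactant end of the path at B3LYP/def2-SVP//B3LYP-D3(BJ)/def2-SVP in the gas phase. For the step as a whole it yields a 2.2 kcal/mol reaction energy in electronic energy between the minima at the two ends of the path at B3LYP/def2-SVP//B3LYP-D3(BJ)/def2-SVP in the gas phase. Set against B3LYP-D3(BJ)/def2-SVP, B3LYP/def2-SVP//B3LYP-D3(BJ)/def2-SVP raises the barrier, counted from the minimum at the reactant end of the path, by 1.2 kcal/mol, both in electronic energy in the gas phase.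

The remaining two levels share one basis set with each other. Taking M06-2X/def2-TZVP to begin with, the calculation arrives at a barrier of 61.5 kcal/mol in electronic energy above the minimum at the reactant end of the path at M06-2X/def2-TZVP//B3LYP-D3(BJ)/def2-SVP in the gas phase. Its value for the whole step is a 2.8 kcal/mol reaction energy in electronic energy between the minima at the two ends of the path at M06-2X/def2-TZVP//B3LYP-D3(BJ)/def2-SVP in the gas phase. Set against B3LYP-D3(BJ)/def2-SVP, M06-2X/def2-TZVP//B3LYP-D3(BJ)/def2-SVP moves the barrier, counted from the minimum at the reactant end of the path, by 0.9 kcal/mol, which counts as about the same, both in electronic energy in the gas phase. The last single point, at ωB97M-V/def2-TZVP, comes to a barrier of 62.6 kcal/mol in electronic energy above the minimum at the reactant end of the path at ωB97M-V/def2-TZVP//B3LYP-D3(BJ)/def2-SVP in the gas phase. Between the ends of the path it places a 4.4 kcal/mol reaction energy in electronic energy between the minima at the two ends of the path at ωB97M-V/def2-TZVP//B3LYP-D3(BJ)/def2-SVP in the gas phase. Set against B3LYP-D3(BJ)/def2-SVP, ωB97M-V/def2-TZVP//B3LYP-D3(BJ)/def2-SVP raises the barrier, counted from the minimum at the reactant end of the path, by 2.0 kcal/mol, both in electronic energy in the gas phase.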